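`C[C@@H:5]1[CH:9]=[C:2](C2CCC2)[CH2:3][C:7](=O)[O:6]1`

A methyl group sits on C5, the ring carbon bonded to O6, and a cyclobutyl group sits on C2, which carries a double bond to C9. C3 is a methylene group lying between C2 and the carbonyl carbon C7. The reactant is a ring of six members. As drawn, the reaction is `C[C@@H:5]1[CH:9]=[C:2](C2CCC2)[CH2:3][C:7](=O)[O:6]1>>C/[CH:5]=[CH:9]\[C:2](C1CCC1)=[CH2:3].O=[C:7]=[O:6]`.

Which bonds change? C3-C7 breaks and C5-O6 breaks. C3-C2, C9-C5 and O6-C7 each rise to a double bond, and C2-C9 drops to a single bond. C7 leaves with its two oxygens as carbon dioxide. As drawn, from left to right, this step is a retro-hetero-Diels-Alder loss of carbon dioxide from a 3,6-dihydro-2-pyranone to a diene.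

How high should the climb be? The forecaster reasoned that a step expelling a very stable small molecule should be much easier than the parent carbocyclic ring opening. It reasoned that two sigma bonds would still have to loosen at once with little repaid by the developing pi system at the saddle point. The methyl group on C5 and the cyclobutyl group on C2 were expected to give a little stabilization each.

And where should the step end? The forecaster reasoned that the two sigma bonds lost would be paid for by two pi bonds plus the extra stabilization of carbon dioxide and a conjugated diene. It concluded that the balance should come out close and tilted slightly uphill.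

What does the calculation say about the climb? Unless something else is named, an energy here is an electronic energy at ωB97M-V/def2-TZVP on geometries from B3LYP-D3(BJ)/def2-SVP in the gas phase, and a barrier is counted from the reactant at its lowest located minimum. On that count the step has a 47.1 kcal/mol barrier in electronic energy above the reactant at its lowest located minimum at ωB97M-V/def2-TZVP//B3LYP-D3(BJ)/def2-SVP in the gas phase. The blind forecast of 35.0 kcal/mol for the barrier in electronic energy above the reactant at its lowest located minimum at ωB97M-V/def2-TZVP//B3LYP-D3(BJ)/def2-SVP in the gas phase was 12.1 kcal/mol too low.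

From where else can the count start? The path begins at a minimum of its own at the reactant end, and from that point the climb comes out as a 46.6 kcal/mol barrier in electronic energy above the minimum at the reactant end of the path at ωB97M-V/def2-TZVP//B3LYP-D3(BJ)/def2-SVP in the gas phase.

What do other levels give on the same structures? On the geometries optimised at B3LYP-D3(BJ)/def2-SVP, the saddle point's and those of the minima on both sides, the barrier in electronic energy above the reactant at its lowest located minimum in the gas phase comes to 40.6 kcal/mol at B3LYP-D3(BJ)/def2-SVP, 50.0 kcal/mol at M06-2X/6-31G(d), 48.2 kcal/mol at ωB97X-D/def2-SVP, 45.7 kcal/mol at ωB97X-D/def2-TZVP and 47.1 kcal/mol at ωB97M-V/def2-TZVP. Each shift starts from the geometry's own level. Going from B3LYP-D3(BJ)/def2-SVP to M06-2X/6-31G(d)//B3LYP-D3(BJ)/def2-SVP, in electronic energy in the gas phase, raises the barrier, counted from the reactant at its lowest located minimum, by 9.4 kcal/mol. Likewise, going from B3LYP-D3(BJ)/def2-SVP to ωB97X-D/def2-SVP//B3LYP-D3(BJ)/def2-SVP, in electronic energy in the gas phase, raises the barrier, counted from the reactant at its lowest located minimum, by 7.7 kcal/mol. And going from B3LYP-D3(BJ)/def2-SVP to ωB97X-D/def2-TZVP//B3LYP-D3(BJ)/def2-SVP, in electronic energy in the gas phase, raises the barrier, counted from the reactant at its lowest located minimum, by 5.1 kcal/mol.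

Where does the step lead? The path shows a reaction energy in electronic energy between the minima at the two ends of the path at ωB97M-V/def2-TZVP//B3LYP-D3(BJ)/def2-SVP in the gas phase that comes to 3.1 kcal/mol. The geometry's own level gives a reaction energy in electronic energy between the minima at the two ends of the path at B3LYP-D3(BJ)/def2-SVP in the gas phase that comes to 1.8 kcal/mol. The calculation also holds a reaction energy in electronic energy between the separate, relaxed molecules of the two sides at ωB97M-V/def2-TZVP//B3LYP-D3(BJ)/def2-SVP in the gas phase that comes to 7.1 kcal/mol. The blind forecast of 2.0 kcal/mol for the reaction energy in electronic energy between the separate, relaxed molecules of the two sides at ωB97M-V/def2-TZVP//B3LYP-D3(BJ)/def2-SVP in the gas phase was 5.1 kcal/mol too low.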